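As drawn, the step reads `c1cc(c(OC[C@@H]2N(c3c4nsnc4[n:1]cc3)CCC2)cc1)Cl.C[CH2:9][Br:5]>>[C@H]1(COc2ccccc2Cl)CCCN1c1cc[n+:1](c2nsnc21)[CH2:9]C.[Br-:5]`. In the substrate N1 is a ring nitrogen with no substituent. One neighbour is a ring carbon bearing hydrogen; the other is a fusion carbon shared with a five-membered ring of nitrogen, sulfur and nitrogen. Across the six-membered ring from N1, the opposite carbon carries the nitrogen of the pyrrolidine. In the bromoethane, C9 carries Br5, a methyl group and two hydrogens. In the product N1 carries the ethyl group and a formal positive charge, and Br5 stands alone as bromide. N1-C9 forms and C9-Br5 breaks. The step is a halide displacement at carbon by the ring nitrogen of a pyridine-type ring.

How high is the barrier of this step, what becomes of the figure in another kind of energy, and from where is it counted? For the figures below, gas-phase electronic energy is meant, measured from the isolated molecules, unless noted. The neural network potential OrbMol v2 gave both geometries and energies. The computation yields a 24.0 kcal/mol barrier above the separated molecules, in electronic energy for this step. The path started from a single starting conformer.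

Next comes the kind of energy. The treatment of low modes after Grimme gives each vibration an entropy between that of a harmonic oscillator and that of a free rotor, closer to the rotor the softer the vibration, while zero-point energy and enthalpy stay harmonic. Treated this way, the step shows a 37.6 kcal/mol barrier above the separated molecules, in free energy (low modes treated after Grimme, 298 K, 1 atm). On the scale of free energy, the barrier counted from the separate molecules is 13.6 kcal/mol above its value in electronic energy.

Then the zero of the count. With two partners there are two zeros to choose between. Back in electronic energy, the same saddle point shows a 29.5 kcal/mol barrier above the complex of both partners, in electronic energy. From the complex of the two partners the electronic barrier is 5.5 kcal/mol higher than from the separated molecules. In free energy, the same saddle point shows a 30.9 kcal/mol barrier above the partners' complex, in free energy. The potential was trained to match ωB97M-V in def2-TZVPD.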